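Take `C[C:7](=O)[N:9](C)/[C:2](C)=[N:6]/C1CCC1>>C[C:7](=O)[N:6](C1CCC1)/[C:2](C)=[N:9]/C`: the bond to make is C7-N6 and the bond to break is C7-N9. As drawn, from left to right, this step is a 1,3-shift of an acyl group between the two nitrogens of an amidine.

The reactant is built around a carbon, C2, that carries a methyl group and two nitrogens. One of them, N6, is joined to C2 by a double bond and carries a cyclobutyl group, a saturated ring of four carbons attached through one of its ring carbons. The other, N9, is joined to C2 by a single bond and has three carbon neighbours: C2, a methyl group and the carbonyl carbon C7. C7 bears a double-bonded oxygen and a methyl group of its own, making up the acetyl group on N9. Neither nitrogen bears a hydrogen, and no atom in either molecule carries a formal charge. In the reactant, a path of three bonds links C7 to N6, running through N9 and C2.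

Two other bonds change in the same step. N9-C2 rises to a double bond, and C2-N6 drops to a single bond.

The product, `C/[N:9]=[C:2](\C)[N:6]([C:7](C)=O)C1CCC1`, has the new C7-N6 bond. N6 now bears the acetyl group, the cyclobutyl group and C2, while N9 bears its methyl group and the new double bond to C2.

Electronic energies in the gas phase, barriers from the reactant at its lowest located minimum; both levels on geometries from B3LYP-D3(BJ)/def2-SVP. Between M06-2X/def2-TZVP and ωB97M-V/def2-TZVP this step's barrier moves by -2.0 kcal/mol: from 33.4 kcal/mol to 31.4 kcal/mol. In its class, 49 steps computed alike, the same change comes to -1.7 kcal/mol in the median and to between -2.0 kcal/mol and -1.3 kcal/mol in eight of ten: this step lies at the lower edge of that span. A next step of this class computed alike: its barrier at M06-2X/def2-TZVP plus the class's median, give or take 0.4 kcal/mol, is what to expect at ωB97M-V/def2-TZVP: it held in eight of ten or more of these steps. On this step itself 33.4 kcal/mol with the median added gives 31.7 kcal/mol, 0.3 kcal/mol from the 31.4 kcal/mol at ωB97M-V/def2-TZVP: within that allowance; taken as it is, the barrier at M06-2X/def2-TZVP misses that at ωB97M-V/def2-TZVP by 2.0 kcal/mol; this step is itself among the 49 steps counted.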